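Which groups sit on the reacting atoms of `C=[C-:9]/[NH+:3]=[C:5](\C)O.C[CH2:6]C>>C=[C:9]([NH:3][CH:5](C)O)[CH:6](C)C`?

Sorted by what happens to the bonds, this step stands with steps that start from two molecules, from a public data set, recomputed alike, in which likewise a carbon-carbon bond forms, a carbon-hydrogen bond forms, a carbon-hydrogen bond breaks and a carbon-nitrogen double bond becomes a single bond. For the class it counts which bonds change and which of them share an atom, nothing else in the molecules; no member has more than 10 non-hydrogen atoms.

What does the first molecule, `C=[C-:9]/[NH+:3]=[C:5](\C)O`, carry at its reacting atoms? N3 stands between C9 and C5. C9 bears a methylene end through a double bond and carries the formal negative charge. N3 carries the formal positive charge and one hydrogen, and a double bond joins it to C5. The two formal charges stand on adjacent atoms, so the molecule is neutral overall. C5 bears a methyl group and a hydroxyl group.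

What is the partner? It is propane, `C[CH2:6]C`, with no formal charge on any atom. C6 is its central carbon, bearing two methyl groups and two hydrogens, and H6 is one of these hydrogens.

Which bonds change between these atoms? C6-H6 breaks, and H6 ends on C5 in the new C5-H6 bond. C6-C9 forms and joins the two molecules. C5-N3 drops to a single bond.

What is new in the product, `C=[C:9]([NH:3][CH:5](C)O)[CH:6](C)C`? C9 now bears an isopropyl group, attached through C6. C5 now bears the former H6 as its fourth substituent. The formal charges on C9 and N3 are gone.

Electronic energies in the gas phase, barriers from the separated molecules; both levels on geometries from B3LYP-D3(BJ)/def2-SVP. From B3LYP-D3(BJ)/def2-SVP to ωB97M-V/def2-TZVP this step's barrier goes from 33.6 kcal/mol to 41.6 kcal/mol: by +8.0 kcal/mol. Of its class 78 steps are computed alike: for them that move has a median of +3.1 kcal/mol, and eight of ten lie between +1.0 kcal/mol and +6.3 kcal/mol: this step lies over the upper end of that span. Here the allowance outweighs the class's median move, +3.1 kcal/mol; take the barrier at B3LYP-D3(BJ)/def2-SVP of a next step computed alike and add the median of its class; the barrier at ωB97M-V/def2-TZVP should lie within 3.2 kcal/mol of that: of the steps counted, eight of ten or more bear that out. Taken as it is, this step's barrier at B3LYP-D3(BJ)/def2-SVP misses the one at ωB97M-V/def2-TZVP by 8.0 kcal/mol; the sum with the median, 36.7 kcal/mol, is 4.9 kcal/mol off, outside the allowance. This step is itself among the 78 steps counted.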